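In `O=[S@@:2]1[CH2:9][C:8](F)=[CH:5][CH2:3][O:1]1>>O=[S:2]=[O:1].F[C:8](=[CH2:9])[CH:5]=[CH2:3]` the left side is one ring of six atoms. The sulfur S2 carries a doubly bonded oxygen outside the ring and is joined to O1 and to the methylene C9. A fluorine sits on C8, right next to C9, and C8 is doubly bonded to C5, which bears one hydrogen. The methylene C3 links C5 to O1, so the ring runs S2, C9, C8, C5, C3, O1 and back to S2. S2 is drawn with a fixed configuration, and sulfur dioxide has no stereocentre.

The right side holds no ring. It shows two molecules, `O=[S:2]=[O:1]` and `C=CC(=C)F`. The small one holds S2, its outer oxygen and O1, and the other holds the four carbons and the fluorine.

Now read the labels across the arrow. S2 has a bond to C9 on the left and none on the right, so C9-S2 breaks. O1 has a bond to C3 on the left and none on the right, so C3-O1 breaks. Two bonds break and none forms. The four remaining ring bonds all stay in place and change their order. C9-C8 rises to a double bond. C5-C3 rises to a double bond. O1-S2 rises to a double bond. C8-C5 drops to a single bond. The fluorine stays on C8, so it ends up on an inner carbon of the diene, with the methylene carbons C9 and C3 at the two ends.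

All these changes belong to the same step. The calculation locates one saddle point for it, endo in shape, where the reacting atoms form a ring of six atoms.

Each number in a solvent rests on single points at the gas-phase geometries, in electronic energy at B3LYP-D3(BJ)/def2-SVP, and is set against the gas phase; the barrier is counted from the minimum at the reactant end of the path; up to 0.5 kcal/mol counts as about the same. The calculation gives this step a barrier of 19.7 kcal/mol in the gas phase. Acetonitrile lowers the barrier by 0.9 kcal/mol in the conductor-like model and lowers it by 0.7 kcal/mol in SMD. Toluene lowers the barrier by 0.4 kcal/mol in the conductor-like model and lowers it by 0.1 kcal/mol in SMD: both count as about the same as in the gas phase. Between the two solvents in the conductor-like model the barrier differs by 0.5 kcal/mol, which counts as about the same. By charge is meant the IAO charge. The labelled atoms are the ring atoms O1, S2, C3, C5, C8 and C9 as drawn: at them C9-S2 and C3-O1 break, C9-C8, C5-C3 and O1-S2 rise to double bonds, and C8-C5 drops to a single bond. The labelled atoms bear 0.27 e more charge, whatever its sign, at the transition state than at the reactant end of the path. In every 100 steps computed alike whose labelled atoms bear over 0.10 e more charge, signs aside, at the transition state, acetonitrile in the conductor-like model lowers the barrier in 64, raises it in 16 and leaves it about the same in 20: this step belongs to the 64 with the lower barrier; in SMD acetonitrile lowers this step's barrier.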